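Both reactions use the same aldehyde, `CC(C)C=O`, and both pair it with a ketene that carries one group on its end carbon. The same atoms react each time, as the fluoro case shows: `O=[C:5]=[CH:3]F.CC(C)[CH:7]=[O:8]>>CC(C)[C@H:7]1[C@H:3](F)[C:5](=O)[O:8]1`. C3-C7 forms and C5-O8 forms, while C3-C5 drops to a single bond and C7-O8 drops to a single bond. The product each time is a four-membered ring of three carbons and one oxygen, with a carbonyl group in it.

Only one thing changes, and that is the group on C3: fluoro in `O=[C:5]=[CH:3]F`, methylthio in `CS[CH:3]=[C:5]=O`. In one ketene a fluorine is bonded to C3, in the other a sulfur carrying a methyl group. Either way the change sits directly on a carbon that picks up a new bond. What does this swap do to the barrier? Which of the two new bonds answers to it at the transition state? What happens to the charge on C3, and where does each reaction end up?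

Unless something else is named, an energy here is an electronic energy at ωB97M-V/def2-TZVP on geometries from B3LYP-D3(BJ)/def2-SVP in the gas phase, and a barrier is counted from the separated molecules. On that footing, the calculation finds that from the fluoro member to the methylthio member the barrier in electronic energy above the separated molecules at ωB97M-V/def2-TZVP//B3LYP-D3(BJ)/def2-SVP in the gas phase goes up by 9.9 kcal/mol, from 11.3 kcal/mol to 21.2 kcal/mol.

Now the two transition states, side by side. Charges are IAO charges and bond orders are Wiberg bond orders in the IAO basis, at B3LYP-D3(BJ)/def2-SVP. The group stands on C3. The bond to look at now is C3-C7, the link from that carbon to the aldehyde carbon. How long is it in each structure? C3-C7 at the transition state of the methylthio member, 2.50 Å, is longer than that bond at the transition state of the fluoro member, 2.46 Å. Then comes C5-O8, the link from the ketene's carbonyl carbon to the aldehyde oxygen, the bond that closes the ring. In the optimised structures, C5-O8 at the transition state of the fluoro member, 1.78 Å, is longer than that bond at the transition state of the methylthio member, 1.67 Å. Which of the two has come further in the methylthio member? At the transition state of the methylthio member, C3-C7 is less advanced than C5-O8. And where along the path do these structures sit? The transition state is early in both members.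

What charge sits on the carbon that holds the group? The charge on C3 at the transition state of the fluoro member, -0.05 e, is more positive than that at the transition state of the methylthio member, -0.45 e. And on the carbon that takes the oxygen? The charge on C5 at the transition state of the fluoro member, 0.41 e, and that at the transition state of the methylthio member, 0.43 e, are about the same. The aldehyde end of the fluoro member has C7 with a charge of 0.23 e at the transition state of the fluoro member and O8 with a charge of -0.35 e. The same end of the methylthio member has C7 with a charge of 0.21 e at the transition state of the methylthio member and O8 with a charge of -0.33 e.

Where does each reaction end up, once the ring is closed? The reaction energy in electronic energy between the separate, relaxed molecules of the two sides at ωB97M-V/def2-TZVP//B3LYP-D3(BJ)/def2-SVP in the gas phase for the methylthio member, -33.0 kcal/mol, is higher than that for the fluoro member, -45.8 kcal/mol.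

Does the barrier go along with the C5-O8 distance at the transition state?

In this pair the lower barrier in electronic energy above the separated molecules at ωB97M-V/def2-TZVP//B3LYP-D3(BJ)/def2-SVP in the gas phase goes with the longer C5-O8 distance at the transition state.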